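Here is the step as drawn: `c1coc([C:4]([CH2:8][CH2:7][CH:5]=[CH2:6])=[CH2:9])c1>>c1coc([C:4](=[CH2:8])[CH2:9][CH2:6][CH:5]=[CH2:7])c1`. Which groups sit on the reacting atoms? C4 carries a furan ring, joined through the ring carbon next to the oxygen, and it carries a terminal methylene, C9, through a double bond. The third neighbour of C4 is C8, a methylene group. C8 is bonded to C7, another methylene group, and C7 is bonded to C5, which holds one hydrogen and a double bond to the terminal methylene C6. Walk along the chain and you meet C9, C4, C8, C7, C5 and C6: a carbon-carbon double bond at each end, with two methylene groups between them.

Now compare the two sides of the arrow. Which bonds differ? The two terminal carbons meet, so C6-C9 forms. The single bond in the middle of the chain goes, so C7-C8 breaks. What becomes of the double bonds? In the product, C8 is the terminal methylene on C4 and C7 is the terminal methylene on C5, while C9 and C6 are the two methylene groups of the chain. Strip the labels away and both sides are one compound: C8 and C9 have traded places, and so have C6 and C7. And the furan ring? It stays attached to C4 on both sides of the arrow, and none of its atoms carries a label.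

What holds all of this in one step? At the saddle point the reacting atoms form a ring of six atoms, and that ring is a chair. How high does that chair lie?

No structure was relaxed in a solvent: each number there rests on single points at the gas-phase geometries and is set against the gas phase; energies are electronic, at B3LYP-D3(BJ)/def2-SVP, the barrier counted from the minimum at the reactant end of the path; 0.5 kcal/mol or less counts as about the same. For this chair the calculation gives a barrier of 28.6 kcal/mol in the gas phase. The structure in question is the chair in which C6-C9 forms and C7-C8 breaks. In the conductor-like model acetonitrile raises the barrier by 0.5 kcal/mol and toluene raises it by 0.3 kcal/mol: both count as about the same as in the gas phase. In SMD acetonitrile lowers the barrier by 0.8 kcal/mol and toluene lowers it by 1.1 kcal/mol. The two continuum models part most for toluene: SMD gives a barrier 1.4 kcal/mol lower than the conductor-like model. The charges are IAO charges. The labelled atoms are C4, C5, C6, C7, C8 and C9, the carbons of the chain on the furan ring: at them C6-C9 forms, C7-C8 breaks, C5-C7 and C4-C8 each rise to a double bond, and C5-C6 and C4-C9 each drop to a single bond. The labelled atoms bear about as much charge, whatever its sign, at the transition state as at the reactant end of the path. Of every 100 steps computed alike whose labelled atoms bear about as much charge, signs aside, at the transition state, acetonitrile in the conductor-like model lowers the barrier in 51, leaves it about the same in 33 and raises it in 16: this step is one of the 33 with about the same barrier; in SMD acetonitrile lowers this step's barrier.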